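The groups at the reacting atoms can be read from the drawn reaction: `COC(=O)[N-:3][N+:1](C)=[CH2:5].Brc1ccc([C:7]#[CH:4])cc1>>COC(=O)[N:3]1[N:1](C)[CH2:5][C:7](c2ccc(Br)cc2)=[CH:4]1`. The step drawn here, read from left to right, is a 1,3-dipolar cycloaddition of an azomethine imine to an alkyne.

In the azomethine imine `COC(=O)[N-:3][N+:1](C)=[CH2:5]`, N3 carries the formal negative charge and a methoxycarbonyl group, whose carbonyl carbon is bonded directly to it. N1, bonded to N3, carries the formal positive charge and a methyl group, and a double bond joins it to C5, a methylene carbon with two hydrogens. The three atoms N3, N1 and C5 form an unbranched chain, with N3 and C5 at its ends. In the alkyne `Brc1ccc([C:7]#[CH:4])cc1`, C4 is the terminal carbon and bears one hydrogen. C7, joined to C4 by the triple bond, bears a phenyl ring with a bromine atom para to the alkyne.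

Two bonds form in this step. C5-C7 is a new bond, joining the methylene carbon to the alkyne carbon that bears the aryl ring. N3-C4 is a new bond, joining the nitrogen that bears the methoxycarbonyl group to the terminal alkyne carbon. C5-N1 drops to a single bond. C7-C4, a triple bond in the alkyne, is a double bond in the product `COC(=O)[N:3]1[N:1](C)[CH2:5][C:7](c2ccc(Br)cc2)=[CH:4]1`. This product has a five-membered ring made up of N3, N1, C5, C7 and C4, and neither nitrogen in it bears a formal charge.

A barrier is counted from the separated molecules; one level serves throughout, B3LYP-D3(BJ)/def2-SVP, and the energies are electronic; nothing was optimised in a solvent model: the gas-phase geometries are kept, and the energy in such a model is computed on them as they are. This step has a barrier of 6.1 kcal/mol in a conductor-like polarizable continuum model of acetonitrile and one of 5.1 kcal/mol in the SMD (solvation model based on density) continuum model of acetonitrile: the change of model shifts the barrier by -1.0 kcal/mol. With 207 steps of this class counted, the barrier shifts by a median of -0.7 kcal/mol, in eight of ten steps by -1.3 kcal/mol to -0.3 kcal/mol; this step, itself counted, lies within that span. Turning to a further step of this class, its barrier in the conductor-like model of acetonitrile less 0.7 kcal/mol stands for the one in the SMD model of acetonitrile, in most cases within 0.6 kcal/mol, the span's greatest distance from the median; no error of a continuum model is in that margin, only the spread of the shift; more than half of the median shift is margin here (0.6 kcal/mol of 0.7 kcal/mol): the direction carries to a further step, the size much less so. Carried out on this step, the rule gives 6.1 kcal/mol less 0.7 kcal/mol, that is 5.4 kcal/mol; in the SMD model of acetonitrile the calculation finds 5.1 kcal/mol, so that 0.3 kcal/mol lies between the two, inside the margin; the barrier in the conductor-like model of acetonitrile, left as it is, lies 1.0 kcal/mol from the value computed in the SMD model of acetonitrile.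

How often such an estimate holds was counted on some computed cases of the class; for further cases it may hold less often.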